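Each partner brings a carbon-nitrogen triple bond, and each of those triple bonds has a group on its carbon: `C=C[C:8]#[N+:9][O-:5].CCN(C)[C:6]#[N:7]>>C=C[c:8]1[n:9][o:5][c:6](N(C)CC)[n:7]1`. The step drawn here, read from left to right, is a 1,3-dipolar cycloaddition of a nitrile oxide to a nitrile.

On the left, `C=C[C:8]#[N+:9][O-:5]` is the nitrile oxide. Its carbon C8 carries a vinyl group, which stands directly on the reacting carbon. C8 is triple-bonded to N9, which bears the formal plus charge, and N9 is singly bonded to O5, which bears the formal minus charge. The reacting part of this molecule is a chain of three atoms, C8, N9 and O5, with carbon at one end and oxygen at the other.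

The other molecule, `CCN(C)[C:6]#[N:7]`, is a nitrile. Its carbon C6 carries an amino nitrogen, and that nitrogen holds one methyl group and one ethyl group. C6 is triple-bonded to N7, a terminal atom with nothing else on it. The vinyl, methyl and ethyl groups keep all their bonds as drawn.

Two bonds form. C8-N7 joins the carbon end of the nitrile oxide to the nitrogen of the nitrile, and O5-C6 joins the oxygen end to the nitrile carbon. With the product written in alternating bonds, C8-N9 drops to a double bond and N7-C6 drops to a double bond. N9-O5 is drawn as a single bond on both sides. At the saddle point C8, N9, O5, C6 and N7 form a ring of five atoms.

The product `C=C[c:8]1[n:9][o:5][c:6](N(C)CC)[n:7]1` has a new five-membered ring holding one oxygen and two nitrogens, with the formal charges gone, the vinyl group on C8 and the amino group on C6.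

Counted from the separated molecules; in this class two molecules meet at the saddle point; all at B3LYP-D3(BJ)/def2-SVP in the gas phase, the geometries and harmonic frequencies too. Zero-point energy is what a molecule's vibrations keep at absolute zero; a barrier takes in its change from starting point to saddle point. The barrier goes from 6.0 kcal/mol in electronic energy to 6.9 kcal/mol with zero-point energy: by +0.9 kcal/mol. 56 reactions of the class are counted: their median correction is +0.7 kcal/mol, and four of five run from +0.4 kcal/mol to +1.2 kcal/mol. Among these reactions a correction of +0.7 kcal/mol brought the electronic barrier to the one with zero-point energy, within a margin of 0.5 kcal/mol, in at least four cases in five. Here: 6.7 kcal/mol by the sum, 6.9 kcal/mol by the calculation: 0.2 kcal/mol apart, inside the margin.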